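`CC/[CH:5]=[CH:1]/C(=[OH+])/[CH:2]=[CH:9]/F`

The bonds to be made and unmade lie among C5, C1, C2 and C9 in the reaction `CC/[CH:5]=[CH:1]/C(=[OH+])/[CH:2]=[CH:9]/F>>CC[C@@H:5]1[CH+:1]C(O)=[CH:2][C@H:9]1F`. The step drawn here, read from left to right, is a Nazarov cyclisation.

What is the reactant? It is a cation, a protonated ketone built on an unbranched chain of seven carbon atoms, with a fluorine on one end of the chain. The central carbon of the ketone has no label. It carries an oxygen through a double bond, and that oxygen bears one hydrogen and the formal positive charge.

What flanks the central carbon? On one side stands C1, joined by a double bond to C5; on the other stands C2, joined by a double bond to C9. Both double bonds are drawn trans: across C5-C1 the ethyl group stands opposite the central carbon, and across C2-C9 the fluorine does.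

What sits at the reacting atoms? C5 bears the ethyl group and one hydrogen, C9 bears the fluorine and one hydrogen, and C1 and C2 bear one hydrogen each.

Which bonds change? C5-C9 forms, a new bond between the two outer atoms of the reacting chain. C5-C1 drops to a single bond, and C2-C9 drops to a single bond. One bond is new, and no bond on this list breaks.

What is new in the product, `CC[C@@H:5]1[CH+:1]C(O)=[CH:2][C@H:9]1F`? It has a five-membered carbon ring, closed by C5-C9 and holding C5, C1, the central carbon, C2 and C9. C5 and C9 are stereocentres, each drawn with a set configuration. C1 bears the formal positive charge, the oxygen is a hydroxyl group on the central carbon, and that carbon is joined to C2 by a double bond.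

Geometries from B3LYP-D3(BJ)/def2-SVP; on them electronic energies in the gas phase, barriers from the reactant at its lowest located minimum. The barrier of this step: 24.3 kcal/mol at M06-2X/def2-TZVP; 23.2 kcal/mol at ωB97M-V/def2-TZVP; the move, -1.1 kcal/mol. The 130 steps of its class computed alike show -0.7 kcal/mol in the median for that change, eight of ten between -1.4 kcal/mol and -0.2 kcal/mol: this step lies inside that span. Add the class's median to a barrier at M06-2X/def2-TZVP: in eight of ten or more of these steps the sum lay within 0.7 kcal/mol of the barrier at ωB97M-V/def2-TZVP; on a next step of the class allow for as much. On this step itself 24.3 kcal/mol with the median added gives 23.6 kcal/mol, 0.4 kcal/mol from the 23.2 kcal/mol at ωB97M-V/def2-TZVP: within that allowance; without the median added the miss is 1.1 kcal/mol; this step is one of the 130 steps counted.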